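Let me start with what is drawn. The reaction is `[CH2:7]=[O+:2][O-:6].C[C:5](C)=[CH2:1]>>C[C:5]1(C)[CH2:7][O:2][O:6][CH2:1]1`. As drawn, from left to right, this step is a 1,3-dipolar cycloaddition of a carbonyl oxide to an alkene.

I take the left partner. C7 is a methylene carbon, and it carries two hydrogens. It is double-bonded to O2. O2 carries the formal plus charge. O6 hangs on O2 and carries the formal minus charge. So this partner is a chain of three heavy atoms: carbon, oxygen, oxygen. Its outer atoms are C7 and O6.

Now the right partner. C5 carries two methyl groups. C1 is a methylene end, with two hydrogens on it. C5 and C1 share the double bond.

Now the product. It is a five-membered ring of three carbons and two neighbouring oxygens. One ring carbon carries both methyl groups.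

I trace the labels into the ring. C7 binds C5, so the methylene carbon of the left partner sits on the carbon with the methyl groups. O6 binds C1. The new bonds are C7-C5 and O6-C1. Two bonds form, and none breaks. C7-O2 drops to a single bond. C5-C1 drops to a single bond. C7 now sits between C5 and O2. O6 sits between O2 and C1. C5 has four carbon neighbours. No hydrogen moves. The formal charges are gone.

That is all I can read from the drawings. Now I need numbers, so I fix my terms. What follows is electronic energy at B3LYP-D3(BJ)/def2-SVP in the gas phase wherever nothing else is named, with each barrier counted from the complex of the two partners. Bond orders are Wiberg bond orders in the IAO basis and charges are IAO charges.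

Where does the transition state lie? The transition state comes at 35% of the stretch of the path in which the bonds change. What do C7-C5 and O6-C1 look like at that point? At 35% of the stretch of the path in which the bonds change the electronic energy at B3LYP-D3(BJ)/def2-SVP in the gas phase is 4.3 kcal/mol above the complex of the two partners, with C7-C5 at 2.39 Å (bond order 0.22), O6-C1 at 2.41 Å (0.20).

How high is the climb? The calculation gives a barrier of 4.3 kcal/mol in electronic energy above the complex of the two partners at B3LYP-D3(BJ)/def2-SVP in the gas phase, and beside it a barrier of 5.9 kcal/mol in electronic energy above the complex of the two partners at ωB97M-V/def2-TZVP//B3LYP-D3(BJ)/def2-SVP in the gas phase.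

How far have the forming bonds come at the transition state, by bond order? The two forming bonds have made 21% of their change in bond order at the transition state, on average: by that measure (under 40% early, over 60% late) it is early; where it lies on the way, in per cent of the stretch, is another measure. Along the path the bonds change in one stage.

I now go past the transition state. Where do C7-C5 and O6-C1 stand on the product side? At 98% of the stretch of the path in which the bonds change the electronic energy at B3LYP-D3(BJ)/def2-SVP in the gas phase is 46.1 kcal/mol below the complex of the two partners, with C7-C5 at 1.60 Å (bond order 0.93), O6-C1 at 1.63 Å (0.88). At 98% of that stretch the path is not yet at its end: the energy there lies 11.5 kcal/mol above the minimum at the product end of the path. The step as drawn has a reaction energy in electronic energy between the minima at the two ends of the path at B3LYP-D3(BJ)/def2-SVP in the gas phase that comes to -57.6 kcal/mol.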